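Which bonds change in `C[C:9]1(C)[C:5](=O)[O:3][C@@H:7]1CC#N>>C[C:9](C)=[CH:7]CC#N.O=[C:5]=[O:3]`? C9-C5 has to break. C7-O3 has to break. Then C9-C7 rises to a double bond, and O3-C5 rises to a double bond. No pair of atoms that starts apart gets joined.

Next I read the reactant, `C[C:9]1(C)[C:5](=O)[O:3][C@@H:7]1CC#N`. It holds one ring of four atoms. I walk round it: C9, C5, O3, C7, back to C9. C9 carries two methyl groups. C5 carries the carbonyl oxygen. C7 carries a hydrogen and a methylene group with the cyano group on it. Cutting C9-C5 and C7-O3 opens the ring into two molecules. One is `C[C:9](C)=[CH:7]CC#N`, with C9 joined to C7. The other is `O=[C:5]=[O:3]`, made of C5, O3 and the carbonyl oxygen. As drawn, from left to right, this step is a loss of carbon dioxide from a beta-lactone ([2+2] cycloreversion to an alkene).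

Now I fix the structures. The saddle point and the minima on both sides were optimised at B3LYP-D3(BJ)/def2-SVP. I treat M06-2X/6-311+G(d,p) and ωB97X-D/6-311+G(d,p) as single points on those structures. That makes three levels for this saddle point. I have three open questions. What does going to each of the other two levels do to the barrier? How high is the barrier at each level? And what reaction energy does each level give?

Unless something else is named, an energy here is an electronic energy at B3LYP-D3(BJ)/def2-SVP in the gas phase, and a barrier is counted from the reactant at its lowest located minimum.

I take the shifts before the barriers, and I go through the levels by name. In the calculation, set against B3LYP-D3(BJ)/def2-SVP, M06-2X/6-311+G(d,p)//B3LYP-D3(BJ)/def2-SVP raises the barrier, counted from the reactant at its lowest located minimum, by 5.5 kcal/mol, both in electronic energy in the gas phase. Computed the same way, set against B3LYP-D3(BJ)/def2-SVP, ωB97X-D/6-311+G(d,p)//B3LYP-D3(BJ)/def2-SVP raises the barrier, counted from the reactant at its lowest located minimum, by 4.1 kcal/mol, both in electronic energy in the gas phase.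

That settles the shifts, and I turn to the barriers themselves, starting from the level of the geometry and keeping the same order after it. As computed, keeping the structures of the saddle point and of the minima on both sides as B3LYP-D3(BJ)/def2-SVP gave them, the barrier in electronic energy above the reactant at its lowest located minimum in the gas phase is 40.6 kcal/mol at B3LYP-D3(BJ)/def2-SVP, 46.1 kcal/mol at M06-2X/6-311+G(d,p) and 44.7 kcal/mol at ωB97X-D/6-311+G(d,p).

I leave the saddle point now and count only the two ends of the step. On the left stands the reactant. On the right stand the alkene and the carbon dioxide, apart from each other. The calculation gives a reaction energy of -9.1 kcal/mol in electronic energy between the separate, relaxed molecules of the two sides at B3LYP-D3(BJ)/def2-SVP in the gas phase. Next I note a reaction energy of -8.6 kcal/mol in electronic energy between the separate, relaxed molecules of the two sides at M06-2X/6-311+G(d,p)//B3LYP-D3(BJ)/def2-SVP in the gas phase. Then comes a reaction energy of -9.1 kcal/mol in electronic energy between the separate, relaxed molecules of the two sides at ωB97X-D/6-311+G(d,p)//B3LYP-D3(BJ)/def2-SVP in the gas phase.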